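Two new carbon-carbon bonds have to be made in `C/[N+:3]([CH2-:7])=[CH:9]/[C:6](C)=[O:2].FC(F)(F)C[C:8]#[CH:10]>>C[N:3]1[CH2:7][C:8](CC(F)(F)F)=[CH:10][C@@H:9]1[C:6](C)=[O:2]`: C7-C8 and C9-C10; none has to be broken outright. The step drawn here, read from left to right, is a 1,3-dipolar cycloaddition of an azomethine ylide to an alkyne. One partner, `[CH2-:7]/[N+:3](C)=[CH:9]\[C:6](C)=[O:2]`, has a nitrogen, N3, with a formal positive charge. N3 bears a methyl group, is double-bonded to C9 and is joined to C7, a methylene end with a formal negative charge. C9 carries one hydrogen and an acetyl group, whose carbonyl carbon is C6 and whose oxygen is O2. The other partner, `[CH:10]#[C:8]CC(F)(F)F`, is a terminal alkyne: C10 bears the hydrogen, and C8 bears a methylene group that leads on to the trifluoromethyl group. C7 and C8 stand on different partners, as do C9 and C10, so each new bond joins one partner to the other. The product, `C[C:6](=[O:2])[C@H:9]1[CH:10]=[C:8](CC(F)(F)F)[CH2:7][N:3]1C`, holds a five-membered ring. Going round that ring, the atoms are N3, C7, C8, C10 and C9. C10-C8, a triple bond in the alkyne, is a double bond in the ring, and C8 keeps its side chain; N3-C9, a double bond in the ylide, is a single bond in the ring. The acetyl group stays on C9, which is now a stereocentre, and N3 keeps its methyl group and carries no formal charge as drawn.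

In what comes, unless something else is named, barriers are counted from the complex of the two partners and given in electronic energy, in the gas phase, at B3LYP-D3(BJ)/def2-SVP; by bond order is meant the Wiberg bond order in the IAO basis. The bonds to look at along the path are C9-C10 and C7-C8. 25% of the way along the stretch of the path in which the bonds change, the electronic energy at B3LYP-D3(BJ)/def2-SVP in the gas phase lies 11.3 kcal/mol above the complex of the two partners; C9-C10 measures 2.54 Å (bond order 0.16), C7-C8 measures 2.40 Å (0.20). Where does the transition state lie? The transition state is reached at 31% of the stretch of the path in which the bonds change. How high does it stand? The calculation gives a barrier of 11.7 kcal/mol at B3LYP-D3(BJ)/def2-SVP in the gas phase, in electronic energy, above the complex of the two partners. Beside it stands a barrier of 12.8 kcal/mol at ωB97M-V/def2-TZVP//B3LYP-D3(BJ)/def2-SVP in the gas phase, in electronic energy, above the complex of the two partners. Its shape is s-cis: the carbonyl group on C9 has its oxygen on the same side of its bond to C9 as the double bond between C9 and N3. How far have the two forming bonds changed at this saddle point? At the transition state the two forming bonds stand, on average, at 24% of their change in bond order; under 40% counts as early and over 60% as late, so it is early; the per cent of the stretch measures something else, the place on the way. The path has a single stage. How far have C9-C10 and C7-C8 come beyond the transition state? 76% of the way along the stretch of the path in which the bonds change, the electronic energy at B3LYP-D3(BJ)/def2-SVP in the gas phase lies 23.0 kcal/mol below the complex of the two partners; C9-C10 measures 1.99 Å (bond order 0.71), C7-C8 measures 1.64 Å (0.91). The path goes on beyond the point at 76% of that stretch: the energy there is still 34.8 kcal/mol above the minimum at the product end of the path. The step as a whole carries a -57.8 kcal/mol reaction energy at B3LYP-D3(BJ)/def2-SVP in the gas phase, in electronic energy, between the minima at the two ends of the path.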